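`CC(=O)[C:2]#[N+:4][O-:9].CO/[CH:7]=[CH:5]/C#N`

Student: When somebody quotes the barrier of this cycloaddition, which number is meant?

Tutor: Look at the ring of atoms where the bonds change before you look at any number. Five atoms take part: C2, N4 and O9 come from `CC(=O)[C:2]#[N+:4][O-:9]`, and C5 and C7 come from `CO/[CH:7]=[CH:5]/C#N`. C2 carries the acetyl group and is drawn with a triple bond to N4, which bears a formal positive charge; O9 bears the negative one. In the alkene, C5 carries the cyano group and C7 the methoxy group. Two new bonds close the ring: C2-C5 forms and O9-C7 forms. C2-N4 drops to a double bond, and C5-C7 drops to a single bond. The result is `CO[C@@H:7]1[O:9][N:4]=[C:2](C(C)=O)[C@H:5]1C#N`, a ring of five atoms in which the methoxy carbon sits beside the oxygen.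

So much the drawings tell. How high is the saddle point above the two molecules? And does that height stay the same when the same structures are handed to another method?

A number means something only once its convention is fixed, and for what I say next, barriers are counted from the separated molecules; unless something else is named they are given in electronic energy, in the gas phase, at ωB97M-V/def2-TZVP//B3LYP-D3(BJ)/def2-SVP. In that convention the climb comes out as a barrier of 12.3 kcal/mol in electronic energy above the separated molecules at ωB97M-V/def2-TZVP//B3LYP-D3(BJ)/def2-SVP in the gas phase.

Now hold the geometries fixed and change only the method that evaluates them: keeping the structures of the saddle point and of the minima on both sides as B3LYP-D3(BJ)/def2-SVP gave them, the barrier in electronic energy above the separated molecules in the gas phase is 7.8 kcal/mol at B3LYP-D3(BJ)/def2-SVP, 11.5 kcal/mol at M06-2X/6-31G(d), 15.6 kcal/mol at M06-2X/def2-TZVP, 8.4 kcal/mol at PBE0-D3(BJ)/def2-SVP and 12.3 kcal/mol at ωB97M-V/def2-TZVP.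

You can also read each of these against the method that produced the geometries. Set against B3LYP-D3(BJ)/def2-SVP, PBE0-D3(BJ)/def2-SVP//B3LYP-D3(BJ)/def2-SVP moves the barrier, counted from the separated molecules, by 0.6 kcal/mol, which counts as about the same, both in electronic energy in the gas phase. Set against B3LYP-D3(BJ)/def2-SVP, M06-2X/6-31G(d)//B3LYP-D3(BJ)/def2-SVP raises the barrier, counted from the separated molecules, by 3.7 kcal/mol, both in electronic energy in the gas phase. With the other basis for that same functional, set against B3LYP-D3(BJ)/def2-SVP, M06-2X/def2-TZVP//B3LYP-D3(BJ)/def2-SVP raises the barrier, counted from the separated molecules, by 7.8 kcal/mol, both in electronic energy in the gas phase.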